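Student: How do I think through this step, `c1c2nc(cc(C(N(c3[c:5]cc(OC)cc3C)C[CH:9]=[CH2:7])=O)c2ccc1)-c1ccc(cc1)C>>c12ccccc2nc(-c2ccc(C)cc2)cc1C(N1c2[c:5](cc(cc2C)OC)[CH2:7][CH:9]C1)=O`?

Tutor: What does it cost C5 to bond to C7? Read the drawing for a moment. In the reactant, C5 is the radical carbon of the aryl ring. Its ring neighbour carries the nitrogen, and that nitrogen holds a carbonyl group and the allyl group. The allyl group runs from a methylene on the nitrogen to C9 and on to the terminal C7. The aryl ring also carries a methyl group and a methoxy group.

Read left to right, the step is a six-membered ring closure by an aryl radical onto an allyl group.

The bond that forms is C7-C5. C7-C9 falls to a single bond. In the product, C9 carries the radical, and the new ring holds C5, C7, C9, the methylene, the nitrogen and the aryl carbon bonded to that nitrogen.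

Two questions about the geometry are open. How long is C7-C5 at the transition state? How far has C7-C9 stretched there? For these two atom pairs, the computation finds C7-C5 measuring 2.33 Å at the transition state, with a C7-C9 distance of 1.35 Å in the transition structure. The drawn double bond stands at a C7-C9 distance of 1.32 Å at the path's reactant end. The new ring shows C7-C5 at 1.51 Å at the path's end, next to a C7-C9 distance of 1.49 Å at the path's product end.

Now to the energy of this climb. For all energies here, numbers mean gas-phase free energy (298 K and 1 atm, Grimme's treatment of low modes), counted from the minimum at the start of the path. The coordinates and energies were computed with the neural network potential OrbMol v2.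

How high is the climb for C5 and C7? The calculation arrives at a barrier that comes to 5.0 kcal/mol. And where does the step finish? This closure comes out with a -38.9 kcal/mol reaction energy from start to end of the path. The path began from one initial conformer. The potential was built to copy ωB97M-V/def2-TZVPD.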